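`CCOC(=O)[C:1]#[N+:4][O-:5].FC(F)(F)[C:9]#[CH:7]`

The drawing asks for two new bonds, C1-C9 and O5-C7, and for the breaking of none, in `CCOC(=O)[C:1]#[N+:4][O-:5].FC(F)(F)[C:9]#[CH:7]>>CCOC(=O)[c:1]1[n:4][o:5][cH:7][c:9]1C(F)(F)F`. C1 and O5 lie in the first reactant, C9 and C7 in the second.

As drawn, from left to right, this step is a 1,3-dipolar cycloaddition of a nitrile oxide to an alkyne.

In the first reactant, `CCOC(=O)[C:1]#[N+:4][O-:5]`, C1 carries the ester group and is triply bonded to N4, and N4 is bonded in turn to O5. The ester is an ethyl ester. The second reactant, `[CH:7]#[C:9]C(F)(F)F`, has a triple bond between C9 and C7; C9 carries the trifluoromethyl group and C7 carries the one hydrogen. The drawn product, `CCOC(=O)[c:1]1[n:4][o:5][cH:7][c:9]1C(F)(F)F`, holds a five-membered ring. Walking round that ring one meets C1, N4, O5, C7 and C9, and then C1 again. The first reactant brings C1, N4 and O5 to the ring, and the second brings C9 and C7. In the drawing, O5 ends up bonded to the carbon that bears hydrogen, and C1 to the carbon that bears the trifluoromethyl group, which stays on C9 throughout, just as the ester group stays on C1.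

The structures fix which atoms must meet; the energies and the bond orders along the path are for the calculation to supply.

The setting, unless another is named: electronic energy, B3LYP-D3(BJ)/def2-SVP, the gas phase, with a barrier measured from the complex of the two partners. Charges are IAO charges and bond orders are Wiberg bond orders in the IAO basis.

Reading the path from the reactant end, the pairs to look at are C1 with C9 and O5 with C7: once 1% of the stretch of the path in which the bonds change lies behind, the electronic energy at B3LYP-D3(BJ)/def2-SVP in the gas phase has come to 9.8 kcal/mol above the complex of the two partners; C1-C9 measures 2.57 Å (bond order 0.06), O5-C7 measures 2.50 Å (0.07).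

Where does the transition state lie? The transition state is reached at 27% of the stretch of the path in which the bonds change.

How high does it stand? The calculation gives a 14.6 kcal/mol barrier at B3LYP-D3(BJ)/def2-SVP in the gas phase, in electronic energy, above the complex of the two partners. Beside it stands a 16.8 kcal/mol barrier at ωB97M-V/def2-TZVP//B3LYP-D3(BJ)/def2-SVP in the gas phase, in electronic energy, above the complex of the two partners.

Is the transition state early or late, going by the bond orders of C1-C9 and O5-C7? Early or late is judged here by the bond orders: on average the two forming bonds have come 20% of their way at the transition state (early under 40%, late over 60%), which makes it early; the place on the way, in per cent of the stretch, is a second measure.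

The path has a single stage.

The same two pairs of atoms, C1 with C9 and O5 with C7, come up once more: once 97% of the stretch of the path in which the bonds change lies behind, the electronic energy at B3LYP-D3(BJ)/def2-SVP in the gas phase has come to 62.5 kcal/mol below the complex of the two partners; C1-C9 measures 1.52 Å (bond order 1.13), O5-C7 measures 1.45 Å (1.08).

The path goes on beyond the point at 97% of that stretch: the energy there is still 16.4 kcal/mol above the minimum at the product end of the path. The step has a reaction energy of -78.9 kcal/mol at B3LYP-D3(BJ)/def2-SVP in the gas phase, in electronic energy, between the minima at the two ends of the path.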